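The reactant `C[C:4]1=[CH:7][CH2:5][C@@H:9]1C` is a four-membered ring of C4, C7, C5 and C9. C4 carries a methyl group and a double bond to C7. C9, its neighbour in the ring, carries the second methyl group and one hydrogen. C5 is a methylene group linking C7 to C9. In the diene `[CH2:5]=[CH:7]/[C:4](C)=[CH:9]/C` the ring is gone: C5-C9 breaks, C5-C7 rises to a double bond, C4-C9 rises to a double bond, and C7-C4 drops to a single bond.

From these structures the forecaster reasoned that C5 and C9 would twist in the same sense. It reasoned that the methyl group on C9 would rotate outward. That rotation should ease the opening slightly relative to the unsubstituted ring. The forecaster thought the methyl group on C4 would have little electronic effect. Relief of the four-membered ring was expected to assist the opening. The barrier should therefore lie somewhat below that of the parent ring. For the reaction energy, the forecaster expected the loss of the ring and the new conjugated diene to outweigh the conversion of a sigma bond into a pi bond. It expected the trans arrangement in the product to add stability. It reasoned that the step would release energy overall.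

To put energies on these questions: the level is ωB97M-V/def2-TZVP//B3LYP-D3(BJ)/def2-SVP in the gas phase and the energies are given in electronic energy, unless something else is named; a barrier is counted from the reactant at its lowest located minimum. The calculation places the saddle point at a barrier of 37.1 kcal/mol in electronic energy above the reactant at its lowest located minimum at ωB97M-V/def2-TZVP//B3LYP-D3(BJ)/def2-SVP in the gas phase. On the height of this climb, the blind forecast of 32.0 kcal/mol for the barrier in electronic energy above the reactant at its lowest located minimum at ωB97M-V/def2-TZVP//B3LYP-D3(BJ)/def2-SVP in the gas phase came out 5.1 kcal/mol too low.

That figure is only the first of several for one and the same saddle point. With zero-point energy included, the climb comes out as a barrier of 35.0 kcal/mol in electronic energy with zero-point energy above the reactant at its lowest located minimum at ωB97M-V/def2-TZVP//B3LYP-D3(BJ)/def2-SVP in the gas phase. On the enthalpy scale the saddle point stands at a barrier of 35.2 kcal/mol in enthalpy above the reactant at its lowest located minimum at ωB97M-V/def2-TZVP//B3LYP-D3(BJ)/def2-SVP in the gas phase. The next step along this ladder brings a barrier of 34.6 kcal/mol in free energy (harmonic, 1 atm) above the reactant at its lowest located minimum at ωB97M-V/def2-TZVP//B3LYP-D3(BJ)/def2-SVP in the gas phase. Going from electronic energy to free energy (harmonic, 1 atm) at B3LYP-D3(BJ)/def2-SVP in the gas phase lowers the barrier, counted from the reactant at its lowest located minimum, by 2.5 kcal/mol.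

The treatment of low modes after Grimme gives each vibration an entropy between that of a harmonic oscillator and that of a free rotor, the softer the vibration the closer to the rotor, while zero-point energy and enthalpy stay harmonic. Under that treatment the calculation arrives at a barrier of 34.7 kcal/mol in free energy (low modes after Grimme, 1 atm) above the reactant at its lowest located minimum at ωB97M-V/def2-TZVP//B3LYP-D3(BJ)/def2-SVP in the gas phase. Changing the standard state leads to a barrier of 34.7 kcal/mol in free energy (low modes after Grimme, 1 M) above the reactant at its lowest located minimum at ωB97M-V/def2-TZVP//B3LYP-D3(BJ)/def2-SVP in the gas phase. Going from electronic energy to free energy (low modes after Grimme, 1 M) at B3LYP-D3(BJ)/def2-SVP in the gas phase lowers the barrier, counted from the reactant at its lowest located minimum, by 2.4 kcal/mol.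

The second question concerns the balance between the two sides, for which the computed value is a reaction energy of -7.0 kcal/mol in electronic energy between the separate, relaxed molecules of the two sides at ωB97M-V/def2-TZVP//B3LYP-D3(BJ)/def2-SVP in the gas phase. The blind forecast of -12.0 kcal/mol for the reaction energy in electronic energy between the separate, relaxed molecules of the two sides at ωB97M-V/def2-TZVP//B3LYP-D3(BJ)/def2-SVP in the gas phase came out 5.0 kcal/mol too low.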